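`N#Cc1ccc(/[CH:1]=[CH:2]/[O:9][CH2:5][C:6]#[CH:3])cc1`

I begin with the groups. C1 carries one hydrogen and a benzene ring with a cyano group para to it. C1 is double-bonded to C2. C2 carries O9, so the oxygen sits right next to the reacting alkene. O9 leads to the methylene carbon C5. C5 sits on C6, and C6 is triple-bonded to the terminal carbon C3.

Here is the reaction as drawn: `N#Cc1ccc(/[CH:1]=[CH:2]/[O:9][CH2:5][C:6]#[CH:3])cc1>>N#Cc1ccc([C@H:1]([CH:3]=[C:6]=[CH2:5])[CH:2]=[O:9])cc1`. The step drawn here, read from left to right, is a propargyl Claisen-type [3,3]-sigmatropic rearrangement to an allene.

I commit to the drawn changes. C1-C3 forms. O9-C5 breaks. C2-O9 rises to a double bond. C1-C2 drops to a single bond. C5-C6 rises to a double bond. C6-C3 drops to a double bond. The right side has an aldehyde at C2 and an allene across C3, C6 and C5.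

Now for what the structures suggest. The forecaster reasoned that a single cyclic transition state would carry the step, with no intermediate. The forecaster thought the cyano group would make C1 a slightly poorer nucleophilic end for the bond to C3. The forecaster reasoned that forming the allene would cost something, and it expected a barrier a little above that of a simple allyl analogue. The forecaster argued that the developing carbonyl would help to loosen O9-C5, and it expected O9-C5 to change before C1-C3. The forecaster assumed that lost aryl conjugation would balance the gained carbonyl, so that the transition state should lie central.

Now I need energies. What follows is electronic energy at B3LYP-D3(BJ)/def2-SVP in the gas phase wherever nothing else is named, with each barrier counted from the minimum at the reactant end of the path. By bond order is meant the Wiberg bond order in the IAO basis, by charge the IAO charge.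

I watch C1-C3 and O9-C5 on the path: at 2% of the stretch of the path in which the bonds change the electronic energy at B3LYP-D3(BJ)/def2-SVP in the gas phase is 15.6 kcal/mol above the minimum at the reactant end of the path, with C1-C3 at 2.62 Å (bond order 0.04), O9-C5 at 1.47 Å (0.88).

Now the shape of the path. The blind forecast that the path would run in one stage holds: the path runs in one stage.

Where does the transition state lie? The transition state comes at 38% of the stretch of the path in which the bonds change. The blind forecast that the transition state would be central does not hold: judged by how far the bond changes have come, the transition state is early.

How high is the climb? The calculation gives a barrier in electronic energy above the minimum at the reactant end of the path at ωB97M-V/def2-TZVP//B3LYP-D3(BJ)/def2-SVP in the gas phase that comes to 31.1 kcal/mol. Beside it stands a barrier in electronic energy above the minimum at the reactant end of the path at B3LYP-D3(BJ)/def2-SVP in the gas phase that comes to 26.9 kcal/mol. The blind forecast of 31.0 kcal/mol for the barrier in electronic energy above the minimum at the reactant end of the path at B3LYP-D3(BJ)/def2-SVP in the gas phase was 4.1 kcal/mol too high.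

Do the two bonds change together or one after the other? The blind forecast that O9-C5 would change before C1-C3 along the path has the numbers leaning for it: the bond orders put O9-C5 ahead, though not by enough on every measure for a firm call.

I go back to C1-C3 and O9-C5: at 75% of the stretch of the path in which the bonds change the electronic energy at B3LYP-D3(BJ)/def2-SVP in the gas phase is 9.3 kcal/mol above the minimum at the reactant end of the path, with C1-C3 at 1.79 Å (bond order 0.78), O9-C5 at 2.23 Å (0.10).

At 75% of that stretch the path is not yet at its end: the energy there lies 28.2 kcal/mol above the minimum at the product end of the path. The step comes with a -18.9 kcal/mol reaction energy in electronic energy between the minima at the two ends of the path at B3LYP-D3(BJ)/def2-SVP in the gas phase.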